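`Cl[C:9]1=[CH:10][CH:6]=[CH:3][CH2:8][CH2:4]1.CN1C(=O)[CH:11]=[CH:7]C1=O`

Which bonds have to be made and broken between H8, H4, C4, C7, C8 and C11 in `Cl[C:9]1=[CH:10][CH:6]=[CH:3][CH2:8][CH2:4]1.CN1C(=O)[CH:11]=[CH:7]C1=O>>Cl[c:9]1[cH:10][cH:6][cH:3][cH:8][cH:4]1.CN1C(=O)[CH2:11][CH2:7]C1=O`? The step drawn here, read from left to right, is a transfer of two hydrogens from a dihydroarene to an alkene, drawn as one step. What are the molecules on the left? `ClC1=CC=CCC1` is a six-membered carbon ring with a chlorine substituent and two ring double bonds, joined by one single bond. Its partner `CN1C(=O)C=CC1=O` is a five-membered imide ring: a nitrogen carrying a methyl group, two carbonyl carbons, and a carbon-carbon double bond between the two remaining ring atoms. And on the right? You find chlorobenzene, `Clc1ccccc1`, and the imide `CN1C(=O)CCC1=O`, with that carbon-carbon double bond gone.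

Now look at the reacting atoms. C8 and C4 are neighbouring methylene carbons of the chlorinated ring. C11 and C7 are the doubly bonded carbons of the imide, each with one hydrogen and each bonded to a carbonyl carbon. Where does H8 go? It passes from C8 to C11: H8-C8 breaks and H8-C11 forms. And H4? It passes from C4 to C7: C4-H4 breaks and H4-C7 forms. You can also see what lies next to the departing hydrogens: C4 is bonded to C9, the ring carbon bearing the chlorine, and C8 is bonded to C3, which bears a hydrogen. On the right, C8 and C4 each carry one hydrogen, and C11 and C7 each carry two. What happens to the carbon frameworks? C11-C7 drops to a single bond. C8-C4, C8-C3, C4-C9 and C10-C6 gain double-bond character, and C9-C10 and C6-C3, drawn double on the left, are bonds of the benzene ring on the right.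

The comparison is of electronic energies in the gas phase; a reaction energy is the difference between the separate, relaxed molecules of the two sides; the geometries come from B3LYP-D3(BJ)/def2-SVP and stay the same at both levels. From M06-2X/def2-TZVP to ωB97M-V/def2-TZVP this step's reaction energy goes from -40.7 kcal/mol to -40.1 kcal/mol; that is a shift of +0.6 kcal/mol. For this class (42 counted steps), shifts run from +0.4 kcal/mol to +0.8 kcal/mol in eight cases of ten, with a median of +0.6 kcal/mol; this step, one of those counted, lies inside that span. Given a further step of the class, the reaction energy at ωB97M-V/def2-TZVP is estimated as the one at M06-2X/def2-TZVP plus 0.6 kcal/mol, usually to within 0.2 kcal/mol, as far as that span reaches from the median; the margin is on the shift between the two levels alone, not on how accurate either level is. Worked on this step, -40.7 kcal/mol plus 0.6 kcal/mol makes -40.1 kcal/mol: the value at ωB97M-V/def2-TZVP, to the tenth.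

How often such an estimate holds was counted on some computed cases of the class; for further cases it may hold less often.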